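Which bonds have to be made and which broken in `C/[N:6]=[CH:9]/[CH-:3][N+:5]#[C:2]C#N>>C[n:6]1[cH:9][cH:3][n:5][c:2]1C#N`? As drawn, from left to right, this step is a ring closure of a C-imidoyl nitrile ylide to an imidazole. Look at the left side and what do you see? You see an open chain with two formal charges, the negative one on C3 and the positive one on N5. N6 is drawn double to C9, and N5 is drawn triple to C2. What do you have to make? One new bond, C2-N6, closes a five-membered ring, and the product is a neutral molecule. What do you have to break? As drawn, you lose no bond outright, but you do rewrite the bonds of the chain. Take the Kekulé form of the ring: C9-N6 drops to a single bond, C3-C9 rises to a double bond, and C2-N5, triple on the left, is double on the right. What sits at the two ends of the new bond? You find a methyl group on N6 and the cyano group on C2. In this class one molecule becomes another; both reaction energies are differences between the reactant and the product, each at its lowest located minimum, product side less reactant side; geometries, harmonic frequencies and energies are all computed at B3LYP-D3(BJ)/def2-SVP in the gas phase. In electronic energy the reaction energy is -61.0 kcal/mol, with zero-point energy -57.9 kcal/mol: this step's correction comes to +3.1 kcal/mol. Every vibration keeps some energy even at absolute zero, its zero-point energy, and the correction is the change of that energy; the number of molecules stays the same, so no free motion is traded for vibration: the correction comes from vibrations that have grown stiffer or softer. For the 17,607 computed steps of whatever class in which one molecule becomes another, the largest with 26 non-hydrogen atoms, the correction has a median of 0.0 kcal/mol, and four in five lie between -0.9 kcal/mol and +1.9 kcal/mol; where no class is known, the rule by the count of molecules adds nothing to the electronic reaction energy; keep a margin of 1.9 kcal/mol. Counting this class alone, 77 steps give a median correction of +3.0 kcal/mol, four in five between +2.7 kcal/mol and +3.3 kcal/mol; the step told here stands inside that range. Knowing the class sharpens the estimate: add 3.0 kcal/mol to the electronic reaction energy of a further step to reach the one with zero-point energy, margin 0.3 kcal/mol, and at least four in five of the counted corrections lie that near the median; both margins are on the correction between the two kinds of energy, neither on the level's own error. On this step the rule by the count of molecules adds nothing: -61.0 kcal/mol against -57.9 kcal/mol computed, 3.1 kcal/mol apart, outside the count's margin of 1.9 kcal/mol. With the class known, -61.0 kcal/mol plus 3.0 kcal/mol comes to -58.0 kcal/mol, which leaves 0.1 kcal/mol to the computed -57.9 kcal/mol, inside the class's margin of 0.3 kcal/mol; of the two the class's rule lands nearer. With the geometries unchanged, a better level, ωB97M-V/def2-TZVP, gives this step an electronic reaction energy of -68.5 kcal/mol.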